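Start with the groups next to the metal, on this cobalt hydride that carries an alkene: `[CoH:4]<-1(<-[P:5](C)(C)c2ccccc2)(<-[CH:1](COC(=O)Nc2ccc(NCc3ccc(Cl)cc3)nc2N)=[CH2:3]1)(<-[C-]#[O+])<-[C-]#[O+]>>[Co:4](<-[P:5](C)(C)c1ccccc1)([C@@H:1](COC(Nc1c(N)nc(NCc2ccc(cc2)Cl)cc1)=O)[CH3:3])(<-[C-]#[O+])<-[C-]#[O+]`

How do you read it? Arrows in the drawing mark ligand atoms that lend electrons to the metal, and arrows from neighbouring carbons stand for one side-on hold. What sits on the metal besides the hydride H4 and the alkene C1-C3? In the starting complex Co4 bears dimethylphenylphosphine and two carbon monoxide ligands. The alkene carbon C1 carries the carbamate arm, which ends in an aminopyridine ring and a chlorobenzyl group, and C3 is a bare methylene. How does the alkene sit? The alkene starts lined up with the bond from Co4 to H4. And the phosphine? At the start P5 stands opposite H4 on Co4, and at the end it stands beside H4. What happens here? As drawn, the step is an insertion of an alkene into a cobalt-hydrogen bond that gives the branched alkyl. Which bonds change? C3-H4 forms, and Co4-H4 and Co4-C3 pass into an agostic contact. At the end H4 and C3 are held by Co4 in an agostic contact, which the drawing does not show. A neural network potential named OrbMol v2 gave energies and geometries; OrbMol v2 was fitted to ωB97M-V/def2-TZVPD, and a small network trained at that level on similar steps corrected both geometries and energies. The complex was treated as a singlet at all three points.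

The forecaster was given the structures, the type of step, the method and a remark on the start, and no number. The forecaster judged the start an electron-rich, five-coordinate hydride whose alkene already stood in line with the metal-hydrogen bond, leaving H4 only to slide onto C3 while C1 stayed on Co4, and it expected an easy migration, helped by the nondirectional orbital of hydrogen. It reasoned that the strong phosphine donor opposite H4 would loosen the hydride a little relative to an all-carbonyl metal. Against that it weighed the crowding of the metal on the substituted carbon C1, beside the phosphine and the carbonyls, and the remote inductive pull of the carbamate arm, and it settled on a low barrier with a modest added cost. For the product, it pictured an unsaturated alkyl that lost the donation of the alkene and gained a carbon-hydrogen bond and a metal-carbon bond. It judged the secondary alkyl bond to cobalt fairly weak, but expected a contact from the new methyl group or the side arm to recover part of the loss, leaving the step slightly uphill. At the transition state it expected a tight four-centre arrangement, with Co4-H4 stretched only a little past a normal hydride and C3-H4 still long, as hydrogen stayed on the metal during the transfer.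

Barriers are counted from the starting minimum, as gas-phase electronic energy. The calculation yields a saddle point 2.0 kcal/mol above the start. A single starting conformer lies behind the barrier. Counted from the start, the final form is 6.3 kcal/mol lower. And the energies against the forecast? The guess of 9.0 kcal/mol for the barrier was 7.0 kcal/mol too high, and on end minus start the forecaster named 3.0 kcal/mol, which is 9.3 kcal/mol too high. Zero-point energy is missing from the electronic energies, while a hydrogen moves in this step. In one direction, forward or back, the barrier is near the error of the method.

Now follow the moving hydrogen. C3-H4 is 1.65 Å at the top of the barrier and 1.16 Å in the final form, and the guess of 1.63 Å for C3-H4 at the saddle proved 0.02 Å too short. Co4-H4 moves from 1.47 Å in the starting form to 1.49 Å at the top of the barrier and to 1.77 Å in the final form, and for Co4-H4 at the transition state the forecast came to 1.56 Å, 0.07 Å too long. Co4-C3 is 2.18 Å in the starting form, 2.12 Å at the top of the barrier and 2.22 Å in the final form. What of the alkene? In the starting form C1-C3 is 1.36 Å, at the top of the barrier 1.40 Å, in the final form 1.50 Å, and at the top of the barrier Co4-C1 is 2.08 Å, in the final form 1.95 Å. At the top of the barrier the angle C1-Co4-H4 comes to 89°, and the angle Co4-H4-C3 is 85° at the top of the barrier. And the phosphine? In the starting form Co4-P5 is 2.21 Å, at the top of the barrier 2.18 Å, in the final form 2.19 Å. How far does this reach? One arrangement of the ligands was computed, and no other reactive group of the molecule was examined. The calculation did not choose which carbon ends on cobalt; the drawing set it.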